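Look at the two molecules as drawn before you think about any energy. The first, `Fc1ccccc1[C:4]#[N+:9][O-:5]`, carries a linear chain of three atoms, C4, N9 and O5, with a formal positive charge on N9 and a formal negative charge on O5. C4 is bonded to a phenyl ring that has a fluorine next to the point of attachment. The second, `CC/[CH:3]=[CH:7]/C=O`, has a double bond between C3 and C7. C3 bears an ethyl group, and C7 bears the aldehyde group. What must happen to reach `CC[C@@H:3]1[O:5][N:9]=[C:4](c2ccccc2F)[C@H:7]1C=O`? C4-C7 forms and O5-C3 forms. C4-N9 drops to a double bond, and C7-C3 drops to a single bond. The transition state has a ring of five reacting atoms, with the aldehyde's carbonyl group s-trans to the reacting C7-C3 double bond.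

How high would you set the climb from the structures alone? The forecaster reasoned that the aldehyde group lowers the empty orbital of the alkene and should speed the addition. It reasoned that the ethyl group on C3 and the aryl ring on C4 should hinder the approach. The forecaster concluded that the barrier should lie near the middle of the range for additions of this kind. For the reaction energy, the forecaster argued that two pi bonds are traded for two sigma bonds, so a strong release of energy was expected. It thought that the lost conjugation between alkene and aldehyde would take a little of that back.

Now you need a convention: unless something else is named, an energy here is an electronic energy at ωB97M-V/def2-TZVP on geometries from B3LYP-D3(BJ)/def2-SVP in the gas phase, and a barrier is counted from the separated molecules. For this saddle point the calculation finds a 10.6 kcal/mol barrier in electronic energy above the separated molecules at ωB97M-V/def2-TZVP//B3LYP-D3(BJ)/def2-SVP in the gas phase. On the height of the climb, the blind forecast of 12.0 kcal/mol for the barrier in electronic energy above the separated molecules at ωB97M-V/def2-TZVP//B3LYP-D3(BJ)/def2-SVP in the gas phase was 1.4 kcal/mol too high, which counts as a hit. The product side comes out with a -46.5 kcal/mol reaction energy in electronic energy between the separate, relaxed molecules of the two sides at ωB97M-V/def2-TZVP//B3LYP-D3(BJ)/def2-SVP in the gas phase. The blind forecast of -45.0 kcal/mol for the reaction energy in electronic energy between the separate, relaxed molecules of the two sides at ωB97M-V/def2-TZVP//B3LYP-D3(BJ)/def2-SVP in the gas phase was 1.5 kcal/mol too high, which counts as a hit.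

Is that one barrier the whole story? You can quote the same saddle point in other kinds of energy. Start with the vibrations: going from electronic energy to electronic energy with zero-point energy at B3LYP-D3(BJ)/def2-SVP in the gas phase moves the barrier, counted from the separated molecules, by 0.9 kcal/mol, which counts as about the same. The enthalpy of activation is the difference in enthalpy between the saddle point and the reactants. Here going from electronic energy to enthalpy at B3LYP-D3(BJ)/def2-SVP in the gas phase moves the barrier, counted from the separated molecules, by 0.5 kcal/mol, which counts as about the same. What about free energy? The optimised structures yield a 24.6 kcal/mol barrier in free energy (harmonic, 1 atm) above the separated molecules at ωB97M-V/def2-TZVP//B3LYP-D3(BJ)/def2-SVP in the gas phase. Treat the low modes differently and you have a 25.5 kcal/mol barrier in free energy (low modes after Grimme, 1 atm) above the separated molecules at ωB97M-V/def2-TZVP//B3LYP-D3(BJ)/def2-SVP in the gas phase. Change the standard state, and the harmonic treatment leaves you with a 22.7 kcal/mol barrier in free energy (harmonic, 1 M) above the separated molecules at ωB97M-V/def2-TZVP//B3LYP-D3(BJ)/def2-SVP in the gas phase.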